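The step `CCCc1ccccc1-[n:9]1[n:7][n:5][c:4](C)[n:6]1>>CCCc1ccccc1[N-:9][N+:6]#[C:4]C.[N:7]#[N:5]` has two bonds to break, C4-N5 and N9-N7, and both lie in the tetrazole ring. That ring has five atoms, in the order N9, N7, N5, C4, N6. Cutting the two bonds releases N7 and N5 as dinitrogen, with N7-N5 drawn as a triple bond in the departing molecule. The remaining three atoms stay linked as a chain: N9, which carries the aryl ring with its propyl group, then N6, then C4, which carries the methyl group. The product draws C4-N6 as a triple bond, with a positive formal charge on N6 and a negative one on N9. The step drawn here, read from left to right, is a loss of dinitrogen from a 2-substituted tetrazole to a nitrile imine.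

The saddle point of this step and the minima on both sides were optimised at B3LYP-D3(BJ)/def2-SVP in the gas phase; every other level here is a single point on those geometries. How high is the barrier at that level? What do the other two levels give for it, and what for the energy of the whole step? How far do their barriers stand from the first value?

For what follows, unless something else is named, an energy here is an electronic energy at B3LYP-D3(BJ)/def2-SVP in the gas phase and a barrier is counted from the reactant at its lowest located minimum. The calculation finds a barrier that comes to 36.8 kcal/mol in electronic energy above the reactant at its lowest located minimum at B3LYP-D3(BJ)/def2-SVP in the gas phase. With the basis set exchanged, the same geometries give a barrier that comes to 36.7 kcal/mol in electronic energy above the reactant at its lowest located minimum at B3LYP-D3(BJ)/6-31G(d)//B3LYP-D3(BJ)/def2-SVP in the gas phase. With functional and basis set both exchanged, the third level has a barrier that comes to 45.3 kcal/mol in electronic energy above the reactant at its lowest located minimum at ωB97X-D/def2-TZVP//B3LYP-D3(BJ)/def2-SVP in the gas phase.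

Now the energy of the whole step, from the tetrazole to the two products. The optimised minima carry a 19.7 kcal/mol reaction energy in electronic energy between the separate, relaxed molecules of the two sides at B3LYP-D3(BJ)/def2-SVP in the gas phase. The same geometries with the exchanged basis set yield a 21.9 kcal/mol reaction energy in electronic energy between the separate, relaxed molecules of the two sides at B3LYP-D3(BJ)/6-31G(d)//B3LYP-D3(BJ)/def2-SVP in the gas phase. The third level has a 20.7 kcal/mol reaction energy in electronic energy between the separate, relaxed molecules of the two sides at ωB97X-D/def2-TZVP//B3LYP-D3(BJ)/def2-SVP in the gas phase.

What separates each barrier from the one at the level of the optimisation? With B3LYP-D3(BJ)/def2-SVP as the reference, B3LYP-D3(BJ)/6-31G(d)//B3LYP-D3(BJ)/def2-SVP moves the barrier, counted from the reactant at its lowest located minimum, by no more than 0.1 kcal/mol, in electronic energy in the gas phase: the two values count as about the same. For the third level, with B3LYP-D3(BJ)/def2-SVP as the reference, ωB97X-D/def2-TZVP//B3LYP-D3(BJ)/def2-SVP gives a barrier, counted from the reactant at its lowest located minimum, that is 8.5 kcal/mol higher, in electronic energy in the gas phase.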